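Two bonds must form in `Br[C:2]#[N+:6][O-:9].CCO[C:8]1=[CH:5]C(=O)CCC1>>CCO[C@@:8]12CCCC(=O)[C@@H:5]1[O:9][N:6]=[C:2]2Br`: C2-C8 and O9-C5, and none is drawn as broken. The step drawn here, read from left to right, is a 1,3-dipolar cycloaddition of a nitrile oxide to an alkene. On the left, C2 carries the bromine and is joined by a triple bond to N6, which bears the formal positive charge and holds O9, the atom with the formal negative charge. In the other partner, a ring of six carbon atoms, C8 carries the ethoxy group and is joined by a double bond to C5; C5 bears one hydrogen and stands next to the ketone carbon, and the other three ring positions are methylene groups. On the right, `CCO[C@@:8]12CCCC(=O)[C@@H:5]1[O:9][N:6]=[C:2]2Br` holds a new ring of five atoms, fused to the six-membered one at C8 and C5. Its sequence runs C2, N6, O9, C5, C8. C8-C5 drops to a single bond. C2-N6, a triple bond on the left, is drawn as a double bond on the right, and the two formal charges are gone from the drawing. C8 now carries the ethoxy group, C2, C5 and a ring methylene group; C5 carries O9, its hydrogen, C8 and the ketone carbon; C2 keeps the bromine. Both C5 and C8 are drawn as stereocentres.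

Unless something else is named, barriers are counted from the complex of the two partners and given in electronic energy, in the gas phase, at B3LYP-D3(BJ)/def2-SVP. By bond order is meant the Wiberg bond order in the IAO basis, by charge the IAO charge. The distances to look at join C2 to C8 and O9 to C5. Once 4% of the stretch of the path in which the bonds change lies behind, the electronic energy at B3LYP-D3(BJ)/def2-SVP in the gas phase has come to 13.4 kcal/mol above the complex of the two partners; C2-C8 measures 2.51 Å (bond order 0.07), O9-C5 measures 2.54 Å (0.05). Where does the transition state lie? The transition state comes at 34% of the stretch of the path in which the bonds change. How far have the bond changes come there? Judged by how far the bond changes have come at the transition state, 31% on average (under 40% early, over 60% late), the transition state is early; the per cent of the stretch says where it lies on the way, which is another measure. How high does the transition state stand? The calculation gives a barrier of 20.2 kcal/mol at B3LYP-D3(BJ)/def2-SVP in the gas phase, in electronic energy, above the complex of the two partners, next to a barrier of 23.7 kcal/mol at ωB97M-V/def2-TZVP//B3LYP-D3(BJ)/def2-SVP in the gas phase, in electronic energy, above the complex of the two partners. The path has a single stage. The pair to read again is C2-C8 and O9-C5. Once 73% of the stretch of the path in which the bonds change lies behind, the electronic energy at B3LYP-D3(BJ)/def2-SVP in the gas phase has come to 2.6 kcal/mol above the complex of the two partners; C2-C8 measures 1.72 Å (bond order 0.81), O9-C5 measures 1.92 Å (0.64). The point at 73% of that stretch is not the path's end: its energy stands 29.9 kcal/mol above the minimum at the product end of the path. The step as a whole has a -27.3 kcal/mol reaction energy at B3LYP-D3(BJ)/def2-SVP in the gas phase, in electronic energy, between the minima at the two ends of the path. B3LYP-D3(BJ)/def2-SVP puts this step's reaction energy too high: on the same geometries ωB97M-V/def2-TZVP gives -38.1 kcal/mol.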